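`C1[CH:8]=[CH:9][CH:2]=[CH:3]1.O=C/[CH:1]=[CH:4]/C(F)(F)F`

The question is what exchanging the trifluoromethyl group on C4 for a 2-furyl group does to the barrier and the transition state of the cycloaddition with the diene `[CH:9]1=[CH:8]C[CH:3]=[CH:2]1`.

As drawn, both alkene partners carry an aldehyde group on C1 and the group that varies on C4: `O=C/[CH:1]=[CH:4]/C(F)(F)F` belongs to the trifluoromethyl member and `O=C/[CH:1]=[CH:4]/c1ccco1` to the 2-furyl member. Two bonds form, C8-C1 and C3-C4, and six reacting atoms make up the ring. C9-C2 rises to a double bond, while C8-C9, C2-C3 and C1-C4 drop to a single bond. The changed group sits directly on C4, an atom that gains a bond.

The forecaster reasoned that the trifluoromethyl group would pull electron density out of the alkene and make it a better partner for the diene. It expected the 2-furyl group to act the opposite way, as a conjugating ring that would donate into the alkene. The forecaster argued that this conjugation would stabilise the free alkene and would be partly lost once C4 turned tetrahedral. The forecaster expected the lower barrier for the trifluoromethyl member and guessed a size for the gap between the two.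

Barriers are counted from the separated molecules; unless something else is named they are given in electronic energy, in the gas phase, at ωB97M-V/def2-TZVP//B3LYP-D3(BJ)/def2-SVP. First the order of the two members: the blind forecast that the trifluoromethyl member would have the lower barrier holds: the barrier in electronic energy above the separated molecules at ωB97M-V/def2-TZVP//B3LYP-D3(BJ)/def2-SVP in the gas phase for the 2-furyl member, 14.6 kcal/mol, is higher than that for the trifluoromethyl member, 8.5 kcal/mol. The blind forecast of 2.5 kcal/mol for the gap by which the trifluoromethyl member would lie below the other, both barriers taken in electronic energy above the separated molecules at ωB97M-V/def2-TZVP//B3LYP-D3(BJ)/def2-SVP in the gas phase, came out 3.6 kcal/mol too small. Read from one member to the other, the barrier in electronic energy above the separated molecules at ωB97M-V/def2-TZVP//B3LYP-D3(BJ)/def2-SVP in the gas phase of the 2-furyl member lies 6.1 kcal/mol above that of the trifluoromethyl member.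

Now to the transition states, where the bond orders are of Wiberg's kind, in the IAO basis and the charges are IAO charges, at B3LYP-D3(BJ)/def2-SVP. The changed group stands on C4, and the bond to ask about is C3-C4, the new bond at that carbon. The optimised structures have C3-C4 at 2.10 Å at the transition state of the trifluoromethyl member and C3-C4 at 2.13 Å at the transition state of the 2-furyl member. The other new bond, C8-C1, closes at the carbon bearing the aldehyde group. C8-C1 at the transition state of the 2-furyl member, 2.24 Å, is shorter than that bond at the transition state of the trifluoromethyl member, 2.44 Å. Taking each member alone, C8-C1 at the transition state of the trifluoromethyl member, 2.44 Å, is longer than C3-C4, 2.10 Å, and C3-C4 is further along than C8-C1 at the transition state of the trifluoromethyl member. C8-C1 at the transition state of the 2-furyl member, 2.24 Å, is longer than C3-C4, 2.13 Å. For the place of each saddle point on the path, the transition state of the trifluoromethyl member is early, and the transition state of the 2-furyl member is central.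

The charge on the carbon bearing the changed group comes next: the charge on C4 at the transition state of the 2-furyl member, -0.13 e, is more positive than that at the transition state of the trifluoromethyl member, -0.17 e. Across the other reacting carbons, the two members are about the same in the charge on C8, the charge on C3 and the charge on C1, all at the transition state.

The step ends in the bicyclic products `O=C[C@@H]1[C@@H](C(F)(F)F)[C@H]2C=C[C@@H]1C2` and `O=C[C@H]1[C@H](c2ccco2)[C@@H]2C=C[C@H]1C2`. Between the starting molecules and these products, the reaction energy in electronic energy between the separate, relaxed molecules of the two sides at ωB97M-V/def2-TZVP//B3LYP-D3(BJ)/def2-SVP in the gas phase for the trifluoromethyl member, -33.8 kcal/mol, is lower than that for the 2-furyl member, -24.1 kcal/mol. One more pair of barriers: the barrier in electronic energy above the separated molecules at B3LYP-D3(BJ)/def2-SVP in the gas phase for the 2-furyl member, 9.9 kcal/mol, is higher than that for the trifluoromethyl member, 1.5 kcal/mol.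

And the C8-C1 distance at the transition state, does it go with the barrier?

In this pair the lower barrier in electronic energy above the separated molecules at ωB97M-V/def2-TZVP//B3LYP-D3(BJ)/def2-SVP in the gas phase goes with the longer C8-C1 distance at the transition state.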